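I start with what the forecaster could see: the two drawn molecules, the list of bonds that change, the method and the medium. What it could not see is any calculated number. Let me set the scene myself. To fix the names, partner A is `[N-:8]=[N+:4]=[O:9]`, which bears N4, N8 and O9, and partner B is `C=CCN1C(=O)[CH:2]=[CH:7]C1=O`, which bears C2 and C7. Partner A is a chain of three atoms. Partner B is a five-membered imide ring with an allyl group on its nitrogen. Two bonds are new: O9-C2 forms and N8-C7 forms. That closes a second five-membered ring onto the imide ring.

Now the forecast. The forecaster reasoned that both new bonds would form in a single step with no intermediate. It thought that the three-atom chain should be a reluctant reaction partner, and it argued that its pi system would be tightly bound. The forecaster pictured the terminal nitrogen as the reactive end, and it assumed that the chain would act as a weak nucleophile toward the alkene. The forecaster judged that the two carbonyl groups should pull electron density from C2 and C7, and it reasoned that the empty pi orbital of the alkene would then be a better place to attack. The allyl group was thought to be a spectator. The forecaster concluded that the barrier should lie above that of common three-atom partners but below that for a plain alkene. On the geometry, the forecaster inferred that the nitrogen end should drive the bonding, so it expected the nitrogen-carbon contact to be the tighter one and the oxygen-carbon contact to be the more stretched one. The forecaster assumed that the reaction would release some energy but not a great deal, so it guessed a saddle point in the middle of the path.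

That is the forecast. Now I go through the calculation, item by item.

I take geometry before energy. At the optimised saddle point the reacting atoms form a ring of five atoms. I look at the oxygen end of that ring and find an O9-C2 distance of 2.03 Å at the transition state. On that contact, the forecast of 2.38 Å for O9-C2 is 0.35 Å longer than the calculated value. I move to the nitrogen end. There the structure has an N8-C7 distance of 1.98 Å. The forecast of 2.10 Å for N8-C7 is 0.12 Å longer than the calculated value and counts as a hit.

Next question: how far along are these two bonds? I need a convention here: by bond order is meant the Wiberg bond order in the IAO basis, by charge the IAO charge, at B3LYP-D3(BJ)/def2-SVP. With that settled, O9-C2 has covered 39% of the way to its product bond order at the transition state, and N8-C7 has covered 47% of the way to its product bond order. I also note that on average the two forming bonds stand at 43% of their change in bond order. As for where the saddle point sits on the path, the blind forecast that the transition state would be central holds: the saddle point is central.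

Now the energy. A word on conventions: energies are given in electronic energy with zero-point energy at M06-2X/def2-TZVP//B3LYP-D3(BJ)/def2-SVP in the gas phase, unless something else is named, and a barrier is counted from the separated molecules. I want to know what each partner pays to reach the saddle-point shape. The decomposition says that the 34.6 kcal/mol of electronic energy to distort partner A, the 9.3 kcal/mol of electronic energy to distort partner B and the electronic interaction energy of -19.5 kcal/mol between them add up to the barrier of 24.4 kcal/mol in electronic energy above the separated molecules at B3LYP-D3(BJ)/def2-SVP in the gas phase. I set that number aside and turn to the one that the forecast was asked for. The computed climb is a barrier of 33.2 kcal/mol in electronic energy with zero-point energy above the separated molecules at M06-2X/def2-TZVP//B3LYP-D3(BJ)/def2-SVP in the gas phase. Set against this number, the blind forecast of 23.0 kcal/mol for the barrier in electronic energy with zero-point energy above the separated molecules at M06-2X/def2-TZVP//B3LYP-D3(BJ)/def2-SVP in the gas phase lies 10.2 kcal/mol under the calculated value.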